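`COC(=O)C[CH-:1][S@@+:5](C)[C:8](C)(C)[CH3:4]>>COC(=O)C[CH2:1][S:5]C.C[C:8](C)=[CH2:4]`

`COC[CH-:1][S@+:5](C)[C:8](C)(C)[CH3:4]>>COC[CH2:1][S:5]C.C[C:8](C)=[CH2:4]`

As drawn, from left to right, either reaction is an alpha',beta elimination of a free sulfonium ylide over five centres, the ylide carbon taking the beta hydrogen, giving an alkene and a sulfide.

Same in both members: S5 carries the positive charge and three carbon substituents, namely a methyl group, a tert-butyl group attached through C8, and the ylide carbon C1, which carries the negative charge. C4 is one of the three methyl carbons of that tert-butyl group, and H4 is one of the hydrogens on C4. The bond changes are shared too: H4-C1 forms, H4-C4 breaks, C8-S5 breaks, and C4-C8 rises to a double bond. The bond between sulfur and the ylide carbon stays.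

The one thing changed is the group on C1, and it stands directly on an atom that gains a bond. In the (methoxycarbonyl)methyl member that group is a methylene carrying a methyl ester; in the methoxymethyl member it is a methylene carrying a methoxy oxygen.

The alkene product is identical for both: C4 is its methylene end, and C8 bears two methyl groups. In the sulfide, S5 sits between its methyl group and C1, and neither atom carries a charge now. The (methoxycarbonyl)methyl member gives the sulfide with the ester chain, the methoxymethyl member the one with the ether chain.

For either member a barrier is the height above the reactant at its lowest located minimum; the level B3LYP-D3(BJ)/def2-SVP and the gas phase apply to every barrier here; both kinds of energy are computed on one set of geometries, optimised at B3LYP-D3(BJ)/def2-SVP, with the harmonic frequencies from there; gaps of 1.0 kcal/mol or less are left uncalled; the free energies are for 298.15 K, each molecule taken as an ideal gas at 1 atm.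

In electronic energy one finds a barrier of 10.5 kcal/mol for the (methoxycarbonyl)methyl member and of 13.8 kcal/mol for the methoxymethyl member: the (methoxycarbonyl)methyl member has the lower barrier, by 3.3 kcal/mol.

In free energy the barrier is 9.0 kcal/mol for the (methoxycarbonyl)methyl member and 10.4 kcal/mol for the methoxymethyl member; between the two lies a gap of 1.4 kcal/mol, the (methoxycarbonyl)methyl member being the lower.

Between electronic energy and free energy the two barriers move by -1.5 kcal/mol (the (methoxycarbonyl)methyl member) and -3.4 kcal/mol (the methoxymethyl member): the gap (the methoxymethyl member's barrier less the (methoxycarbonyl)methyl member's) goes from +3.3 kcal/mol to +1.4 kcal/mol and so moves by 1.9 kcal/mol.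

Across 40 counted pairs of 33 reactions in this class, the same change of the kind of energy moves a barrier by 2.1 kcal/mol in the median and a pair's gap by 0.4 kcal/mol, sizes without sign; eight of ten gaps move by 0.8 kcal/mol or less; counted over the 24 pairs whose gap is called in electronic energy: the same order in free energy in 21, the other order in none, too close to call in 3; the count takes in this pair too.

Turning to a further pair of the class, the gap in electronic energy stands for the gap in free energy, give or take 0.8 kcal/mol in eight cases of ten; the barriers themselves move at least twice as far: 2.1 kcal/mol in the median against 0.4 kcal/mol; how true the harmonic treatment is lies outside these numbers.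

The gap of this pair moves by 1.9 kcal/mol, which lies beyond the 0.8 kcal/mol that covers eight cases of ten; the (methoxycarbonyl)methyl member has the lower barrier in electronic energy and in free energy alike: the order holds.

How often such an estimate holds was counted on some computed cases of the class; for further cases it may hold less often.

On the same geometries the more reliable ωB97M-V/def2-TZVP gives electronic barriers of 20.8 kcal/mol for the (methoxycarbonyl)methyl member and 23.2 kcal/mol for the methoxymethyl member.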